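`CC/[CH:1]=[N+:2](\C)[CH2-:7].C[C:3]#[C:5]CO>>CC[C@@H:1]1[N:2](C)[CH2:7][C:3](C)=[C:5]1CO`

`C=C/[CH:1]=[N+:2](\C)[CH2-:7].C[C:3]#[C:5]CO>>C=C[C@@H:1]1[N:2](C)[CH2:7][C:3](C)=[C:5]1CO`

The pair shown is made of two reactions of a single class: each time, from left to right as drawn, a 1,3-dipolar cycloaddition of an azomethine ylide to an alkyne.

The ethyl member and the vinyl member differ in one group: C1 carries an ethyl group in the ethyl member and a vinyl group in the vinyl member. On the left-hand side of each reaction stand two molecules. One is the azomethine ylide, a chain of C1, N2 and C7 in which C1 is doubly bonded to N2, N2 carries a methyl group and a formal positive charge, and C7 is a methylene end with a formal negative charge. The other is the same in both reactions: an alkyne with a triple bond C5-C3, a methyl group on C3 and a hydroxymethyl group on C5. On the right-hand side of each reaction stands one neutral molecule, with a five-membered ring of C1, N2, C7, C3 and C5. Two bonds are new there: C1-C5 and C7-C3. C1-N2 drops to a single bond, and C5-C3 drops to a double bond; the formal charges are gone. The changed group sits directly on C1, an atom whose bonds change, on both sides: on the left at the end of the ylide chain, on the right on the ring carbon bonded to N2 and C5.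

A difference of 1.0 kcal/mol or less is too close to call; above that, the lower reaction energy is the more negative or less positive one; the four reaction energies are electronic energies, computed for the gas phase; right-hand side less left-hand side, taken between the separate, relaxed molecules of the two sides: that is either member's reaction energy; the same structures, those optimised at B3LYP-D3(BJ)/def2-SVP, are used at both levels. At M06-2X/def2-TZVP the reaction energy of the ethyl member is -85.6 kcal/mol and that of the vinyl member -76.3 kcal/mol, so that the ethyl member lies 9.3 kcal/mol lower. For the reaction energy at ωB97M-V/def2-TZVP the calculation returns -91.2 kcal/mol for the ethyl member and -83.6 kcal/mol for the vinyl member; the two differ by 7.6 kcal/mol, with the ethyl member the lower. On paper, the vinyl member's reaction forwards and the ethyl member's backwards add up to an exchange, whose energy is the vinyl member's reaction energy less the ethyl member's. The shifts from M06-2X/def2-TZVP to ωB97M-V/def2-TZVP are -5.6 kcal/mol (the ethyl member) and -7.3 kcal/mol (the vinyl member); the difference between the two changes by 1.7 kcal/mol, from +9.3 kcal/mol to +7.6 kcal/mol. For this class the count runs over 876 pairs, which draw on 582 reactions: by size, reaction energies shift by 5.6 kcal/mol in the median and differences change by 0.4 kcal/mol; eight in ten differences change by no more than 0.9 kcal/mol; for the 762 pairs that can be ranked at M06-2X/def2-TZVP, the ranking at ωB97M-V/def2-TZVP is the same in 750, reversed in none and too close to call in 12; this pair is one of the pairs counted for the class. Given a further pair from this class, no correction is applied: the difference at M06-2X/def2-TZVP is taken over at ωB97M-V/def2-TZVP, and eight times out of ten that misses by 0.9 kcal/mol or less; the lower member stays the lower in 750 of 762 pairs that can be ranked; for a single reaction energy the median shift is 5.6 kcal/mol: at least twice a difference's 0.4 kcal/mol; what is measured is the change of level, not the error of either level. This pair: a change of 1.7 kcal/mol in the difference, outside the 0.9 kcal/mol that covers eight pairs in ten; and the ethyl member keeps the lower reaction energy from M06-2X/def2-TZVP to ωB97M-V/def2-TZVP.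

How often such an estimate holds was counted on some computed cases of the class; for further cases it may hold less often.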